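When this step reaches its transition state, how far has each of the two new bonds come? Start from the reaction as drawn: `c1csc([C:4]#[N+:3][O-:5])c1.CC(C)[C:8]#[CH:2]>>CC(C)[c:8]1[c:4](-c2cccs2)[n:3][o:5][cH:2]1`. The step drawn here, read from left to right, is a 1,3-dipolar cycloaddition of a nitrile oxide to an alkyne. To keep the names straight, partner A is `[O-:5][N+:3]#[C:4]c1cccs1`, which bears N3, C4 and O5, and partner B is `[CH:2]#[C:8]C(C)C`, which bears C2 and C8.

Now read the structures with me. In partner A, C4 carries a thiophene ring and is triple-bonded to N3, and N3 carries O5. The drawing puts a formal positive charge on N3 and a negative one on O5. In partner B, C8 and C2 share a triple bond. C8 bears the isopropyl group, and C2 bears a hydrogen. What has to form? Two new bonds, C4-C8 and O5-C2, and you can see that they close a five-membered ring. What has to break? No bond has to break as drawn. Notice where the groups end up: the isopropyl group stands on C8, right next to the thiophene-bearing C4.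

So what do the new bonds look like at the saddle point? The optimised structure has 2.26 Å for C4-C8 and 2.26 Å for O5-C2 at the transition state. In the finished ring, you find C4-C8 at 1.45 Å at the product end of the path and O5-C2 at 1.34 Å.

How do we turn that into progress? Bond orders are Wiberg bond orders in the IAO basis and charges are IAO charges, at B3LYP-D3(BJ)/def2-SVP. The saddle point has a C4-C8 bond order of 0.25 at the transition state and an O5-C2 bond order of 0.22. C4-C8 has covered 21% of the way to its product bond order, and O5-C2 has covered 19% of the way to its product bond order. At the transition state, C4-C8 and O5-C2 are about equally far along. On average the two forming bonds stand at 20% of their change in bond order at the transition state, and the transition state is early. The path has a single stage.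

Which pair of frontier orbitals lies closer? In the calculation, the gap from the HOMO of partner B to the LUMO of partner A at B3LYP-D3(BJ)/def2-SVP, 5.6 eV, is smaller than the gap from the HOMO of partner A to the LUMO of partner B at B3LYP-D3(BJ)/def2-SVP, 7.4 eV.

What does it cost to bend each partner into shape? Computed at the saddle point, the electronic distortion energy of partner A at B3LYP-D3(BJ)/def2-SVP in the gas phase, 18.1 kcal/mol, is larger than that of partner B, 7.2 kcal/mol.

Now, how high is the climb? For the energies that come next, here the level is ωB97M-V/def2-TZVP//B3LYP-D3(BJ)/def2-SVP in the gas phase, energies are told in electronic energy and a barrier is measured from the separated molecules, save where something else is named. The calculation gives a barrier of 14.9 kcal/mol above the separated molecules, in electronic energy at ωB97M-V/def2-TZVP//B3LYP-D3(BJ)/def2-SVP in the gas phase.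

And where does the step end? It ends at the ring on the right, with a -82.1 kcal/mol reaction energy between the separate, relaxed molecules of the two sides, in electronic energy at ωB97M-V/def2-TZVP//B3LYP-D3(BJ)/def2-SVP in the gas phase.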